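How high is the barrier in each molecule on our board? We pick up the chalk and turn to the drawings. The step, each time, is the passage of two linked aromatic rings through one plane. We sketch each axis in heavy chalk and label the atoms around it. Both geometries and energies are those of the neural network potential OrbMol v2.

We draw `O=[c:1]1oc2cc(O)ccc2[c:5]([CH3:3])[c:4]1-[c:6]1[c:7](Cl)cc(O)c[cH:8]1`, compound P, a coumarin with a hydroxyl group on its fused benzene ring, and C4-C6 ties that core to a phenol ring. Around C4-C6 of compound P, C1 bears a carbonyl oxygen, C5 bears a methyl group, C8 bears a hydrogen and C7 bears a chlorine. Going through the plane brings C5 of compound P past C8 and C1 past C7. The angle between the two ring planes of compound P moves from about 75° through 7° at the top to about 80°. On the edge where C5 of compound P faces C8, the closest contact at the top is H3···H8 at 2.03 Å.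

Next we draw `Clc1ccc(-c2n[n:10][c:12](-[c:11]3[cH:9]cc(Cl)c[c:15]3Cl)[n:14]2[CH3:16])c(Cl)c1`, compound Q, a triazole with a dichlorophenyl ring on each carbon and the methylated nitrogen between them. Around C12-C11 of compound Q, C15 bears a chlorine, C9 bears a hydrogen, N14 bears a methyl group and N10 is bare. In the flat form of compound Q N14 lines up with C9, and N10 with C15. At the top the twist about C12-C11 of compound Q comes to 4°; it is about 60° at the outset and about 70° at the finish. Where N14 of compound Q passes C9, the nearest approach is H16···H9 at 2.02 Å.

We finish the row with `CCn1nc2n(c1=O)n(Cc1ccc(C(F)(F)F)nc1C)[c:21](=O)[c:17](-[c:18]1[c:23](C)cnc[cH:24]1)[c:19]2-[c:20]1ccc(Cl)cc1`, compound R, a fused triazolone and pyridazinone core that holds a pyridine ring through C17-C18. An ethyl group sits on the triazolone nitrogen, and from the ring nitrogen beside C21 a methylene arm leads to another pyridine ring with methyl and trifluoromethyl groups. Of the four atoms beside the axis of compound R, C19 bears an aryl ring, C21 bears a carbonyl oxygen, C23 bears a methyl group and C24 bears a hydrogen. Going through the plane brings C19 of compound R past C24 and C21 past C23. The twist about C17-C18 of compound R reads 9° at the top, against about 65° at the outset and about 70° at the finish. Where C19 of compound R passes C24, the nearest approach is C20···H24 at 2.25 Å. A turn about C19-C20 of compound R comes with the motion.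

How do the barriers rank across the set? The potential approximates ωB97M-V with def2-TZVPD. We draw a fresh column on the board for the energies. Counting starts at the starting form, with gas-phase electronic energy. We write down a 26.8 kcal/mol barrier for compound P. One starting conformer of each molecule was followed. Beneath that entry we add a saddle point 9.6 kcal/mol above the start for compound Q, and then we add a barrier of 20.0 kcal/mol for compound R. The end of compound P lies at 0.2 kcal/mol against the start, which counts as level. The end of compound Q lies at 0.6 kcal/mol against the start, which counts as level. The end of compound R lies at 0.1 kcal/mol against the start, which counts as level. One way over the top was computed in each molecule, and others may exist. We step back and look along the whole row of drawings. These molecules differ in more than the groups beside the axis. We now circle the entries in the column and write out the ranking. From the lowest barrier to the highest the order is compound Q, compound R, compound P.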